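Take this step, and read the groups off the drawing as you go: `C[N:8]1[C:2](=O)NC(N)[CH:7]=[CH:6]1>>C/[N:8]=[CH:6]/[CH:7]1C(N)N[C:2]1=O`. A carbon-carbon bond forms, a carbon-nitrogen bond breaks, a carbon-nitrogen single bond becomes a double bond and a carbon-carbon double bond becomes a single bond: this step and the other members of its class, steps that start from one molecule, taken from two public data sets and computed anew, share this pattern of bonds. The class takes in which changing bonds share an atom and leaves out all else in a structure; in size the members go up to 10 non-hydrogen atoms.

What sits on the reacting atoms? The reactant is a six-membered ring that holds two nitrogens. N8 carries a methyl group and is bonded to C2 and C6. C2 is a carbonyl carbon, and its other ring neighbour is a nitrogen bearing one hydrogen. C6 and C7 are joined by a double bond, and each bears one hydrogen. Next to C7 stands the ring carbon with the amino group, which is linked to that same ring nitrogen. C2 and C7 lie opposite each other in the ring as drawn.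

Which bonds change? C2-C7 forms and N8-C2 breaks. N8-C6 rises to a double bond, and C6-C7 drops to a single bond. At the saddle point, N8, C2, C7 and C6 make up a ring of four atoms.

What is new in the product? It has a four-membered ring of C2, C7, the amino-bearing carbon and the ring nitrogen, with the carbonyl at C2. C7 now bears a side chain through C6, and that chain ends in N8 with its methyl group, doubly bonded to C6.

B3LYP-D3(BJ)/def2-SVP, gas phase, for energies, geometries and harmonic frequencies alike; in this class one molecule passes through the saddle point, and both barriers count from the minimum at the reactant end of the path. Vibrations keep half a quantum each even at absolute zero: the zero-point energy; its change on the way to the saddle point goes into the barrier. The electronic barrier of this step, 77.6 kcal/mol, becomes 74.3 kcal/mol with zero-point energy: the correction amounts to -3.3 kcal/mol. The class is counted over 194 steps: their median correction is -2.3 kcal/mol, and four in five of them fall between -3.1 kcal/mol and -1.6 kcal/mol; the step told here lies under that range. Taking 2.3 kcal/mol off the electronic barrier of each of these steps gave the one with zero-point energy to within 0.8 kcal/mol in at least four cases in five: the margin to keep. Tried on this step: 77.6 kcal/mol with 2.3 kcal/mol taken off comes to 75.3 kcal/mol; the calculation gives 74.3 kcal/mol: 1.0 kcal/mol off, outside the margin.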